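`O=c1o[cH:4][cH:5][c:2](-c2ccccc2)[cH:3]1.OC[C:7]#[CH:9]`

Pyrone step, notes for later. Start with the drawing. The pyrone is a six-membered ring. In it C3 sits next to the ring carbonyl carbon, C4 is attached to the ring oxygen, and the phenyl group stands on C2, which links C3 and C5. On the other partner C7 carries the hydroxymethyl group, and C9 is the terminal alkyne carbon with its hydrogen.

The step as drawn: `O=c1o[cH:4][cH:5][c:2](-c2ccccc2)[cH:3]1.OC[C:7]#[CH:9]>>O=C1O[C@H:4]2[CH:5]=[C:2](c3ccccc3)[C@@H:3]1[C:7](CO)=[CH:9]2`.

The step drawn here, read from left to right, is a Diels-Alder reaction of a 2-pyrone with an alkyne.

Two bonds form, C3-C7 and C4-C9. As drawn, C2-C5 rises to a double bond, C3-C2 and C5-C4 drop to single bonds, and the triple bond C7-C9 ends as a double bond.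

The forecaster reasoned that both new bonds would form in a single event, with one transition state and no intermediate. It reasoned, mistakenly, that the ring oxygen would push density onto C4 and that C3 beside the carbonyl would be the electron-poor end; in this pyrone C4 is the electron-poor end and C3 the more electron-rich one. C9 was thought to be the more open and more accepting end of the alkyne. The forecaster concluded that C4 should pair with C9 and that this bond should run ahead of C3-C7. The forecaster judged that the unactivated alkyne and the stabilisation lost in the pyrone ring should push the barrier above that of an activated partner. The forecaster pictured the transition state at a central position on the path.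

Conventions for these notes: what follows is electronic energy at B3LYP-D3(BJ)/def2-SVP in the gas phase wherever nothing else is named, with each barrier counted from the complex of the two partners. By bond order is meant the Wiberg bond order in the IAO basis.

The atoms to watch are C3, C7, C4 and C9: at 1% of the stretch of the path in which the bonds change the electronic energy at B3LYP-D3(BJ)/def2-SVP in the gas phase is 12.0 kcal/mol above the complex of the two partners, with C3-C7 at 2.67 Å (bond order 0.05), C4-C9 at 2.58 Å (0.06).

Where does the transition state lie? The transition state lies at 39% of the stretch of the path in which the bonds change.

The height of that saddle point comes to a barrier of 25.7 kcal/mol in electronic energy above the complex of the two partners at ωB97M-V/def2-TZVP//B3LYP-D3(BJ)/def2-SVP in the gas phase. Its counterpart on the path itself is a barrier of 23.0 kcal/mol in electronic energy above the complex of the two partners at B3LYP-D3(BJ)/def2-SVP in the gas phase. The blind forecast of 27.0 kcal/mol for the barrier in electronic energy above the complex of the two partners at B3LYP-D3(BJ)/def2-SVP in the gas phase was 4.0 kcal/mol too high.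

How far have the forming bonds come at the saddle point? The blind forecast that the transition state would be central does not hold: the two forming bonds have made 33% of their change in bond order at the transition state, on average: by that measure (under 40% early, over 60% late) it is early; where it lies on the way, in per cent of the stretch, is another measure.

And do C3-C7 and C4-C9 change together or one after the other? The blind forecast that C4-C9 would change before C3-C7 along the path has the numbers leaning in its favour: near both ends of the stretch they put C4-C9 slightly ahead, though not by enough on every measure for a firm call.

The forecast that the path would run in one stage holds: the path has a single stage.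

C3-C7 and C4-C9 once more, past the saddle point: at 98% of the stretch of the path in which the bonds change the electronic energy at B3LYP-D3(BJ)/def2-SVP in the gas phase is 20.3 kcal/mol below the complex of the two partners, with C3-C7 at 1.65 Å (bond order 0.90), C4-C9 at 1.57 Å (0.96).

At 98% of that stretch the path is not yet at its end: the energy there lies 14.4 kcal/mol above the minimum at the product end of the path. The calculation gives a reaction energy in electronic energy between the minima at the two ends of the path at B3LYP-D3(BJ)/def2-SVP in the gas phase that comes to -34.7 kcal/mol.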